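In the reaction as drawn, a vinyl group sits on one reacting carbon and an ethylsulfonyl group on the other: `C=C/[CH:2]=[N+:3](/C)[O-:1].CCS(=O)(=O)[C:6]#[N:8]>>C=C[C@H:2]1[N:3](C)[O:1][C:6](S(=O)(=O)CC)=[N:8]1`. As drawn, from left to right, this step is a 1,3-dipolar cycloaddition of a nitrone to a nitrile. The nitrone `C=C/[CH:2]=[N+:3](/C)[O-:1]` offers a chain of three reacting atoms: C2, N3 and O1. C2 bears the vinyl group and one hydrogen, and a double bond joins it to N3. N3 bears a methyl group and a positive formal charge, while the terminal oxygen O1 bears a negative formal charge. The carbons of the vinyl group carry no labels, and none of its bonds changes. The nitrile `CCS(=O)(=O)[C:6]#[N:8]` offers two reacting atoms, C6 and N8, joined by a triple bond. C6 bears the ethylsulfonyl group through its sulfur atom, which also carries two oxygen atoms and an ethyl group. N8 is the terminal nitrogen and bears no substituent. Two bonds form between the molecules: C2-N8 joins the carbon end of the nitrone to the nitrile nitrogen, and O1-C6 joins the oxygen end of the nitrone to the nitrile carbon. C2-N3 drops to a single bond, and N8-C6 drops to a double bond. The product `C=C[C@H:2]1[N:3](C)[O:1][C:6](S(=O)(=O)CC)=[N:8]1` holds a new ring of five atoms: C2, N3, O1, C6 and N8. N3 and O1 carry no formal charge in it. C2 is now a stereocentre that bears the vinyl group and one hydrogen between its two ring bonds, and C6 bears the ethylsulfonyl group. Electronic energies in the gas phase, barriers from the separated molecules; both levels on geometries from B3LYP-D3(BJ)/def2-SVP. The barrier of this step: 3.1 kcal/mol at B3LYP-D3(BJ)/def2-SVP; 9.6 kcal/mol at B3LYP-D3(BJ)/def2-TZVP; the move, +6.5 kcal/mol. In its class, 36 steps computed alike, the same change comes to +4.7 kcal/mol in the median and to between +4.1 kcal/mol and +5.8 kcal/mol in eight of ten: this step lies over the upper end of that span. Add the class's median to a barrier at B3LYP-D3(BJ)/def2-SVP: in eight of ten or more of these steps the sum lay within 1.1 kcal/mol of the barrier at B3LYP-D3(BJ)/def2-TZVP; on a next step of the class allow for as much. For this step the sum did not come within the allowance: 7.8 kcal/mol, 1.8 kcal/mol from its barrier at B3LYP-D3(BJ)/def2-TZVP; without the median added the miss is 6.5 kcal/mol; this step is itself among the 36 steps counted.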